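`C=C([C:7](N)=[O:2])[CH2:4][NH2:8]`

A: Start with the bonds. C4-H4 breaks and N8-H8 breaks; C7-H4 forms and O2-H8 forms. The reactant is `C=C([C:7](N)=[O:2])[CH2:4][NH2:8]`, the product `[H]/[N:8]=[CH:4]/C(=C)[CH:7](N)[OH:2]`.

B: Two hydrogens change places, then. Where does each one start, and where does it end?

A: H4 starts on C4, the methylene carbon that carries the amine nitrogen N8. It ends on C7, the carbonyl carbon of the amide group. H8 starts on N8 and ends on the carbonyl oxygen O2.

B: And the heavy-atom bonds?

A: C4-N8 rises to a double bond, which gives the imine end of the product. C7-O2 drops to a single bond, and C7 then carries an amino group, a hydroxyl group and the former H4.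

B: The whole change is drawn as one step. What do the reacting atoms look like at the saddle point?

A: There they form a ring of six atoms: C4, H4, C7, O2, H8 and N8.

B: Now the energies. How high is the barrier, and how does the number differ between levels? What was reoptimised for each level?

A: Nothing was. The saddle point and the minima on both sides were optimised at B3LYP-D3(BJ)/def2-SVP; every other level is a single point on those structures. One convention to begin with: unless something else is named, an energy here is an electronic energy at B3LYP-D3(BJ)/def2-SVP in the gas phase, and a barrier is counted from the minimum at the reactant end of the path.

B: Then the geometry's own level.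

A: For the climb the calculation gives a barrier in electronic energy above the minimum at the reactant end of the path at B3LYP-D3(BJ)/def2-SVP in the gas phase that comes to 72.8 kcal/mol. Across the step it finds a reaction energy of 18.4 kcal/mol in electronic energy between the minima at the two ends of the path at B3LYP-D3(BJ)/def2-SVP in the gas phase.

B: What does the next level on the same structures say?

A: It returns a barrier in electronic energy above the minimum at the reactant end of the path at M06-2X/def2-TZVP//B3LYP-D3(BJ)/def2-SVP in the gas phase that comes to 80.2 kcal/mol. As for the shift, going from B3LYP-D3(BJ)/def2-SVP to M06-2X/def2-TZVP//B3LYP-D3(BJ)/def2-SVP, in electronic energy in the gas phase, raises the barrier, counted from the minimum at the reactant end of the path, by 7.4 kcal/mol. The two minima are separated by a reaction energy of 17.3 kcal/mol in electronic energy between the minima at the two ends of the path at M06-2X/def2-TZVP//B3LYP-D3(BJ)/def2-SVP in the gas phase.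

B: And the third level?

A: Here the result is a barrier in electronic energy above the minimum at the reactant end of the path at ωB97M-V/def2-TZVP//B3LYP-D3(BJ)/def2-SVP in the gas phase that comes to 79.3 kcal/mol, and the ends of the path give a reaction energy of 18.2 kcal/mol in electronic energy between the minima at the two ends of the path at ωB97M-V/def2-TZVP//B3LYP-D3(BJ)/def2-SVP in the gas phase.

B: What is its shift against the geometry's own level?

A: Going from B3LYP-D3(BJ)/def2-SVP to ωB97M-V/def2-TZVP//B3LYP-D3(BJ)/def2-SVP, in electronic energy in the gas phase, raises the barrier, counted from the minimum at the reactant end of the path, by 6.5 kcal/mol.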